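`O=[C:7]1[CH2:5][C@:8](C2OCCO2)(C(F)(F)F)[O:1]1`

Student: One saddle point can be quoted as several different barriers, so what does "the barrier" actually mean for a ring like this one?

Tutor: Let's begin with the drawing. The four-membered ring holds O1, C7, C5 and C8. C7 carries a doubly bonded oxygen, and C5 is a methylene group lying between C7 and C8. C8 bears the trifluoromethyl group and a five-membered ring with two oxygen atoms, attached through the carbon between those oxygens. Here is the step: `O=[C:7]1[CH2:5][C@:8](C2OCCO2)(C(F)(F)F)[O:1]1>>O=[C:7]=[CH2:5].FC(F)(F)[C:8](C1OCCO1)=[O:1]`

The step drawn here, read from left to right, is a [2+2] cycloreversion of a beta-lactone to a ketene and a carbonyl compound.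

As drawn, C5-C8 breaks and O1-C7 breaks, while C5-C7 rises to a double bond and C8-O1 rises to a double bond. The ring is gone, and two separate molecules stand on the right. How high is the saddle point between these two sides? How does its height depend on the kind of energy we quote? And from which point do we count it?

We need a convention for those questions: energies are given in electronic energy at ωB97M-V/def2-TZVP//B3LYP-D3(BJ)/def2-SVP in the gas phase, unless something else is named, and a barrier is counted from the reactant at its lowest located minimum. On that footing, the calculation places the saddle point at a barrier in electronic energy above the reactant at its lowest located minimum at ωB97M-V/def2-TZVP//B3LYP-D3(BJ)/def2-SVP in the gas phase that comes to 54.3 kcal/mol.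

Now take the kinds of energy one at a time. The zero-point energy is the first term to bring in, and with it we have a barrier in electronic energy with zero-point energy above the reactant at its lowest located minimum at ωB97M-V/def2-TZVP//B3LYP-D3(BJ)/def2-SVP in the gas phase that comes to 51.0 kcal/mol. Next in line stands a barrier in enthalpy above the reactant at its lowest located minimum at ωB97M-V/def2-TZVP//B3LYP-D3(BJ)/def2-SVP in the gas phase that comes to 51.5 kcal/mol.

The free energy of activation is the difference in Gibbs free energy between the saddle point and the starting minimum, and it is the quantity that enters a rate expression. The harmonic treatment yields a barrier in free energy (harmonic, 1 atm) above the reactant at its lowest located minimum at ωB97M-V/def2-TZVP//B3LYP-D3(BJ)/def2-SVP in the gas phase that comes to 51.0 kcal/mol. Handling the low modes by the other recipe brings us to a barrier in free energy (low modes after Grimme, 1 atm) above the reactant at its lowest located minimum at ωB97M-V/def2-TZVP//B3LYP-D3(BJ)/def2-SVP in the gas phase that comes to 50.6 kcal/mol. At the lower level of the geometry step, going from electronic energy to free energy (low modes after Grimme, 1 atm) at B3LYP-D3(BJ)/def2-SVP in the gas phase lowers the barrier, counted from the reactant at its lowest located minimum, by 3.7 kcal/mol.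

The standard state is the remaining setting of this kind. With the other standard state, the two treatments read as a barrier in free energy (harmonic, 1 M) above the reactant at its lowest located minimum at ωB97M-V/def2-TZVP//B3LYP-D3(BJ)/def2-SVP in the gas phase that comes to 51.0 kcal/mol and a barrier in free energy (low modes after Grimme, 1 M) above the reactant at its lowest located minimum at ωB97M-V/def2-TZVP//B3LYP-D3(BJ)/def2-SVP in the gas phase that comes to 50.6 kcal/mol.

What about the zero of the count? The reactant is one molecule, so there are no two partners to hold apart. The end of the path on the reactant side is a starting point of its own, and from there the calculation has a barrier in electronic energy above the minimum at the reactant end of the path at ωB97M-V/def2-TZVP//B3LYP-D3(BJ)/def2-SVP in the gas phase that comes to 54.3 kcal/mol.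

Where does the step lead? The path shows a reaction energy of 33.2 kcal/mol in electronic energy between the minima at the two ends of the path at B3LYP-D3(BJ)/def2-SVP in the gas phase. The step has a reaction energy of 35.0 kcal/mol in electronic energy between the minima at the two ends of the path at ωB97M-V/def2-TZVP//B3LYP-D3(BJ)/def2-SVP in the gas phase.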